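How high is the barrier when an alkene on cobalt takes up a hydrogen held by the same metal? The case is a cobalt hydride whose alkene is a vinyl group on an oxazolidinone ring, and the step reads `[CoH:4]<-1(<-[C-]#[O+])(<-[CH:3]([C@H]2OC(=O)N[C@@H]2c2ccc(OC)cc2)=[CH2:5]1)(<-[C-]#[O+])<-[P:1](C)(C)C>>[Co:4](<-[C-]#[O+])([C@@H:3]([CH3:5])[C@H]1OC(N[C@@H]1c1ccc(cc1)OC)=O)(<-[C-]#[O+])<-[P:1](C)(C)C`. The change drawn is an insertion of an alkene into a cobalt-hydrogen bond that gives the branched alkyl. An arrow in the drawing shows a ligand atom that lends electrons to the metal, and arrows from neighbouring carbons stand for one side-on hold. Read that way, at the start Co4 holds trimethylphosphine and two carbon monoxide ligands. H4 also sits on Co4, C3 and C5 form the alkene held side-on, and the ring, carrying a methoxyphenyl group, hangs on C3. H4 and C5 are the atoms that move. C5-H4 forms, and Co4-H4 and Co4-C5 pass into an agostic contact. A neural network potential named OrbMol v2 gave both energies and geometries; OrbMol v2 approximates ωB97M-V/def2-TZVPD, and a small network taught at this level on like steps corrected energies and geometries alike.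

The drawing leaves several questions open. Which spin state applies? All three points were treated as singlets. How many arrangements around the metal were taken up? One arrangement of the ligands was computed. Where does the phosphine stand? At the start P1 stands opposite H4 on Co4, and at the end it stands beside H4. How does the alkene lie against the hydride? The alkene starts turned across the bond from Co4 to H4 and must line up on the way. Did the search reach other sites on the molecule? No other reactive group of the molecule was tried. What becomes of the hydrogen and the metal at the end? The drawing omits it, but at the end H4 and C5 are still held by Co4, an agostic contact.

Take the hydrogen first. Co4-H4 is 1.46 Å in the starting form, 1.49 Å at the top of the barrier and 1.78 Å in the final form, and at the top of the barrier C5-H4 is 1.64 Å, in the final form 1.16 Å. At the top of the barrier Co4-C5 stands at 2.11 Å; it is 2.05 Å in the starting form and 2.22 Å in the final form. The alkene carbons follow. C3-C5 is 1.40 Å in the starting form, 1.40 Å at the top of the barrier and 1.50 Å in the final form, and at the top of the barrier Co4-C3 is 2.07 Å, in the final form 1.95 Å. Two angles complete the picture: at the top of the barrier the angle C3-Co4-H4 comes to 89°, and the angle Co4-H4-C5 is 84° at the top of the barrier.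

The energies come last. Gas-phase electronic energy is meant, counted from the starting form. The step passes through a saddle point 8.5 kcal/mol above the start. The barrier belongs to a single initial conformer. Against this stands an activation barrier of 7.3 kcal/mol for the way back. Counted from the start, the final form is 1.2 kcal/mol higher. Zero-point energy is missing from the electronic energies, and a hydrogen moves in this step. Which carbon ends on cobalt was set by the drawing and not found by the calculation.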